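Student: Looking at this step, what sits at each reacting atom, and which bonds change between the two sides?

Tutor: Start with the groups at the reacting atoms in the drawing: `C[N+:9](=[CH2:7])[N-:2]C(=O)C(F)(F)F.N#CC[C:3]#[CH:4]>>C[N:9]1[CH2:7][CH:4]=[C:3](CC#N)[N:2]1C(=O)C(F)(F)F`. As drawn, from left to right, this step is a 1,3-dipolar cycloaddition of an azomethine imine to an alkyne. Take the left-hand side one molecule at a time. In `[CH2:7]=[N+:9](C)[N-:2]C(=O)C(F)(F)F` the formal positive charge stands on N9 and the formal negative charge on N2, and these two nitrogens are bonded to each other. A methyl group sits on N9, which is also double-bonded to the methylene end C7. On N2 sits a trifluoroacetyl group, with its carbonyl carbon attached directly to that nitrogen. The second molecule, `[CH:4]#[C:3]CC#N`, has a triple bond between C3 and C4. C4 is the terminal carbon and bears a hydrogen, while C3 bears a cyanomethyl group, whose methylene carbon stands next to the reacting atom.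

Now the right-hand side. The product `C[N:9]1[CH2:7][CH:4]=[C:3](CC#N)[N:2]1C(=O)C(F)(F)F` is a single neutral molecule, a five-membered ring with two adjacent nitrogens and one carbon-carbon double bond. Two bonds are new: C7-C4 forms between the methylene end and the terminal alkyne carbon, and N2-C3 forms between the acylated nitrogen and the carbon that bears the cyanomethyl group. C7-N9 drops to a single bond. C4-C3, drawn triple on the left, is drawn double on the right. The formal charges on N9 and N2 are gone.

The class is one in which two molecules become one; energies, geometries and harmonic frequencies alike come from B3LYP-D3(BJ)/def2-SVP, gas phase; each reaction energy is the difference between the separate, relaxed molecules of the two sides: what the product side has, less what the reactant side has; 298.15 K, every species an ideal gas at 1 atm. In electronic energy the reaction energy is -63.9 kcal/mol, in free energy -45.0 kcal/mol: this step's correction comes to +18.9 kcal/mol. +15.6 kcal/mol is the entropy term by itself: two freely moving molecules have become one, which trades translation and rotation for vibration; zero-point energy and thermal enthalpy make up the other +3.3 kcal/mol of the correction. Class aside, over 22,021 computed steps in which two molecules become one, none larger than 28 non-hydrogen atoms, the median of the corrections is +18.1 kcal/mol and four in five fall between +16.1 kcal/mol and +19.7 kcal/mol; a step of an unknown class can go by this: add 18.1 kcal/mol to its electronic reaction energy, give or take 2.0 kcal/mol. That count is mostly of cycloadditions, though, and a whole class of any kind can lie outside its margin, often at about 15 kcal/mol. Counting this class alone, 137 steps give a median correction of +18.1 kcal/mol, four in five between +16.6 kcal/mol and +19.4 kcal/mol; the step told here stands inside that range. With the class known, add 18.1 kcal/mol to a further step's electronic reaction energy to get the one in free energy, with a margin of 1.5 kcal/mol, as far as that range reaches from the median; a margin here is on the correction alone, not on the reaction energy's own accuracy. Worked on this step, the rule by the count of molecules gives -45.8 kcal/mol; computed: -45.0 kcal/mol; 0.8 kcal/mol apart, inside the count's margin of 2.0 kcal/mol. With the class known, -63.9 kcal/mol plus 18.1 kcal/mol comes to -45.8 kcal/mol, which leaves 0.8 kcal/mol to the computed -45.0 kcal/mol, inside the class's margin of 1.5 kcal/mol; of the two rules neither lands nearer.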